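`CC(=O)c1ccccc1-[n:6]1[n:9][n:2][c:3](C)[n:1]1`

What does the step drawn here do to its atoms, and what margin belongs to a further step of its class?

The ring nitrogen N6 carries a benzene ring, the ring carbon C3 carries a methyl group, and the benzene carbon next to the one on N6 carries an acetyl group, as drawn in `CC(=O)c1ccccc1-[n:6]1[n:9][n:2][c:3](C)[n:1]1>>CC(=O)c1ccccc1[N-:6][N+:1]#[C:3]C.[N:9]#[N:2]`.

The step drawn here, read from left to right, is a loss of dinitrogen from a 2-substituted tetrazole to a nitrile imine.

On the left stands one neutral molecule, `CC(=O)c1ccccc1-[n:6]1[n:9][n:2][c:3](C)[n:1]1`. Its five-membered ring holds four nitrogens and one carbon, in the sequence N6, N9, N2, C3, N1, and this sequence closes from N1 back to N6. No atom of this molecule bears a formal charge.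

On the right stand two molecules. One is `C[C:3]#[N+:1][N-:6]c1ccccc1C(C)=O`, an open chain of N6, N1 and C3 attached through N6 to the benzene ring. In this chain N6 bears the formal negative charge and N1 the formal positive charge. C3 has two neighbours here, N1 and the methyl carbon. The other molecule is `[N:9]#[N:2]`, built from N9 and N2 alone.

Two bonds break: N6-N9 and C3-N2. These two cuts open the ring and take N9 and N2 out of it as a pair. The product side has no new bond between atoms that were apart on the left. N9-N2 is drawn there as the triple bond of dinitrogen, and C3-N1 is drawn as the triple bond of the chain.

The geometries come from B3LYP-D3(BJ)/def2-SVP and stay the same at both levels; electronic energies in the gas phase are used throughout; a reaction energy is the difference between the separate, relaxed molecules of the two sides. At B3LYP/def2-SVP this step's reaction energy is 11.1 kcal/mol; at B3LYP-D3(BJ)/def2-SVP it is 15.6 kcal/mol: a shift of +4.5 kcal/mol. For this class (274 counted steps), the median shift is +3.6 kcal/mol, with eight of ten between +2.9 kcal/mol and +4.3 kcal/mol; this step is among those counted and lies over that span. On a further step of the class, the class's rule gives its reaction energy at B3LYP-D3(BJ)/def2-SVP as the one at B3LYP/def2-SVP plus 3.6 kcal/mol, with a margin of 0.7 kcal/mol, that span's farthest reach from its median; it is the shift's spread that the margin measures: how near either level comes to the true value is another matter. Worked on this step, 11.1 kcal/mol plus 3.6 kcal/mol makes 14.7 kcal/mol, where B3LYP-D3(BJ)/def2-SVP gives 15.6 kcal/mol, a gap of 0.9 kcal/mol, outside the margin.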